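Put this step on the board and read it with me: `CC(C)(C)[C:1]([CH:6]=[CH2:9])=[CH2:3].FC(F)[CH:2]=[O:7]>>CC(C)(C)[C:1]1=[CH:6][CH2:9][C@@H:2](C(F)F)[O:7][CH2:3]1`. The forecaster reasoned that the difluoromethyl group beside the carbonyl would make C2 a very electrophilic carbon. It reasoned too that the alkyl-substituted diene would be rich in electrons and would donate into the aldehyde.

The step drawn here, read from left to right, is a hetero-Diels-Alder reaction of a diene with a heterodienophile. Partner A is `[CH2:9]=[CH:6][C:1](=[CH2:3])C(C)(C)C`, which bears C1, C3, C6 and C9, and partner B is `[O:7]=[CH:2]C(F)F`, which bears C2 and O7.

Now you read the labels. The tert-butyl group stands on C1, C3 is joined to C1, and the difluoromethyl group stands on C2. Two bonds form, C9-C2 and C3-O7, and they close a six-membered ring in the product. C2-O7, C1-C3 and C9-C6 each drop to a single bond, and C6-C1 rises to a double bond.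

What should that pairing do to the two new bonds? The forecaster reasoned that the bond to the electrophilic carbon C2 would run ahead of the other. It expected a fairly short C9-C2 distance at the saddle point and a noticeably longer C3-O7 distance. The forecaster argued that the tert-butyl group on C1 would push the oxygen end even further from formation. How high would the barrier be? The forecaster thought that the fluorinated group and the diene would lower the cost of an addition with no catalyst. And where on the path would the saddle point stand? The forecaster concluded that it would be central overall, since the carbon-carbon bond would be advanced while the carbon-oxygen bond would lag and the diene would have only partly rehybridised.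

Now you turn to the calculation. The path has a single stage, and its saddle point has a single imaginary frequency of 488i cm-1.

What do you find for the carbon-carbon bond? The optimised structure has C9-C2 at 2.06 Å at the transition state. The forecast of 2.05 Å for C9-C2 proved 0.01 Å too short, which counts as a hit. At the oxygen end you meet C3-O7 at 2.08 Å; the forecast of 2.30 Å for C3-O7 proved 0.22 Å too long. The path closes with C9-C2 at 1.54 Å at the product end of the path and C3-O7 at 1.42 Å.

Turn now to bond orders. The charges are IAO charges and the bond orders are of Wiberg's kind, in the IAO basis, at B3LYP-D3(BJ)/def2-SVP. How far have the two new bonds come, then? At the saddle point you read C9-C2 with a bond order of 0.46 at the transition state and C3-O7 with a bond order of 0.32. C9-C2 stands at 46% of its change in bond order, and C3-O7 stands at 33% of its change in bond order. What of the bonds already present in the partners? The same structure shows C2-O7 with a bond order of 1.46 and C1-C3 with a bond order of 1.48. The two forming bonds have made 40% of their change in bond order on average. As for the place of the saddle point on the path, the blind forecast that the transition state would be central does not hold: the saddle point is early.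

That leaves the energies. The level is ωB97M-V/def2-TZVP//B3LYP-D3(BJ)/def2-SVP in the gas phase, the energies are given in enthalpy and a barrier is counted from the separated molecules, unless something else is named. Across the whole step you have a reaction energy that comes to -32.7 kcal/mol between the separate, relaxed molecules of the two sides, in enthalpy at ωB97M-V/def2-TZVP//B3LYP-D3(BJ)/def2-SVP in the gas phase. How high is the climb? With the saddle point and the minima on both sides kept as optimised at B3LYP-D3(BJ)/def2-SVP, the barrier in enthalpy above the separated molecules in the gas phase comes to 10.8 kcal/mol at B3LYP-D3(BJ)/def2-SVP, 16.8 kcal/mol at M06-2X/6-311+G(d,p), 13.6 kcal/mol at M06-2X/6-31G(d), 9.1 kcal/mol at PBE0-D3(BJ)/def2-SVP and 18.9 kcal/mol at ωB97M-V/def2-TZVP. The blind forecast of 22.0 kcal/mol for the barrier in enthalpy above the separated molecules at ωB97M-V/def2-TZVP//B3LYP-D3(BJ)/def2-SVP in the gas phase proved 3.1 kcal/mol too high.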